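How high is the barrier in `FC(F)(F)c1ccc(/[C:3]([CH3:5])=[CH:2]/[CH:1]=[O:7])cc1>>FC(F)(F)c1ccc([C:3](=[CH2:5])/[CH:2]=[CH:1]\[OH:7])cc1`, and what does its transition state look like?

On seeing the two structures, the forecaster pictured H5 crossing a cyclic arrangement of C5, C3, C2, C1 and O7. Let us start from that image and take your question one point at a time.

As drawn, from left to right, this step is a [1,5] sigmatropic shift of hydrogen from a methyl group, cis to the carbonyl group, to the oxygen of an enone or enal, giving a dienol.

Read the drawing first. In the reactant, C3 carries the methyl carbon C5 and an aryl ring with the trifluoromethyl group. C3 is doubly bonded to C2, and C1 is doubly bonded to O7. In the product, O7 carries the former H5 as a hydroxyl group, and C5 is a methylene end doubly bonded to C3. H5-C5 breaks and H5-O7 forms. Along the chain, C5-C3 rises to a double bond, C3-C2 drops to a single bond, C2-C1 rises to a double bond and C1-O7 drops to a single bond.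

Now put yourself in the forecaster's place, with no number in hand. The forecaster reasoned that the cost would lie in bending H5 across the ring and in partly losing the carbonyl and carbon-carbon pi bonding at the saddle point. The forecaster assumed that no external acid or base would help. It thought the bond between H5 and C5 to be strong and nonpolar, and it counted the breaking of that bond into the cost. The forecaster reasoned that the aryl group on C3 should be a mild electron withdrawer, and it argued that this group could not lower the barrier dramatically, since the move would be concerted and nonionic. It then guessed a figure for the barrier.

The forecaster expected the dienol to be less stable than the reactant, since the enol hydroxyl would replace a strong carbonyl bond. It reasoned that the methylene end conjugated to the arene would recover only part of that loss. The forecaster inferred that the transition state would be late, since the step was expected to climb in energy. It concluded that H5-C5 should already be stretched at the saddle point, and that H5-O7 should already be short.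

Now to the calculation, and first to the height you asked about. The setting, unless another is named: free energy (low modes after Grimme, 1 atm), ωB97M-V/def2-TZVP//B3LYP-D3(BJ)/def2-SVP, the gas phase, with a barrier measured from the minimum at the reactant end of the path. The step from the reactant costs a 26.6 kcal/mol barrier in free energy (low modes after Grimme, 1 atm) above the minimum at the reactant end of the path at ωB97M-V/def2-TZVP//B3LYP-D3(BJ)/def2-SVP in the gas phase. The blind forecast of 36.0 kcal/mol for the barrier in free energy (low modes after Grimme, 1 atm) above the minimum at the reactant end of the path at ωB97M-V/def2-TZVP//B3LYP-D3(BJ)/def2-SVP in the gas phase came out 9.4 kcal/mol too high. Between the same two ends, the calculation gives an 8.4 kcal/mol reaction energy in free energy (low modes after Grimme, 1 atm) between the minima at the two ends of the path at ωB97M-V/def2-TZVP//B3LYP-D3(BJ)/def2-SVP in the gas phase.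

Next come the two bonds to H5, one at a time. The reactant has H5-C5 at 1.09 Å at the reactant end of the path. The optimised transition state has H5-C5 at 1.40 Å at the transition state. The forecast of 1.40 Å for H5-C5 came out exactly right, which counts as a hit. On the oxygen side, the same structure has H5-O7 at 1.25 Å. The forecast of 1.24 Å for H5-O7 came out 0.01 Å too short, which counts as a hit. The product then has H5-O7 at 0.97 Å at the product end of the path.

Lengths are one measure, and bond orders and charges are two more. By bond order is meant the Wiberg bond order in the IAO basis, by charge the IAO charge, at B3LYP-D3(BJ)/def2-SVP. Take the migrating atom: the reactant has H5 with a charge of 0.17 e at the reactant end of the path, and the transition state has H5 with a charge of 0.27 e at the transition state. For the methyl carbon, the reactant has C5 with a charge of -0.41 e at the reactant end of the path, and the transition state has C5 with a charge of -0.46 e at the transition state. For the oxygen, the reactant has O7 with a charge of -0.39 e at the reactant end of the path, and the transition state has O7 with a charge of -0.41 e at the transition state.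

Now look along the chain. The transition state shows C5-C3 with a bond order of 1.36, C3-C2 with a bond order of 1.34 and C2-C1 with a bond order of 1.41. The carbon-oxygen bond appears as C1-O7 with a bond order of 1.44. The two bonds to the migrating hydrogen appear as H5-C5 with a bond order of 0.43 and H5-O7 with a bond order of 0.42.

How far along is all this? H5-C5 stands at 55% of its change in bond order. H5-O7 stands at 50% of its change in bond order. At the transition state, H5-C5 and H5-O7 are about equally far along, with a synchronicity of 0.96 at the transition state. The path runs in one stage. On average the two forming and breaking bonds stand at 53% of their change in bond order at the transition state. The blind forecast that the transition state would be late does not hold: the transition state is central.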